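I read the drawing: `[CH:5]#[N+:6][CH2-:8].CC(C)C[C:4]#[CH:2]>>CC(C)C[C:4]1=[CH:2][CH2:8][N:6]=[CH:5]1`. C5 carries one hydrogen and a triple bond to the positive N6. C8 is a methylene end with the formal negative charge, also bonded to N6. On the alkyne, C2 is the terminal carbon and carries a hydrogen. C4 carries the isobutyl group. The new bonds are C5-C4 and C8-C2. The product is a five-membered ring. As drawn, from left to right, this step is a 1,3-dipolar cycloaddition of a nitrile ylide to an alkyne.

Now the forecast from the structures. The forecaster reasoned that an ylide with no substituent to delocalize charge would have high-lying frontier orbitals. It reasoned that such a dipole should be very reactive even toward an unactivated alkyne. The forecaster thought the isobutyl group would exert little penalty. It expected the bending of the linear dipole and the linear alkyne to dominate the barrier. The forecaster reasoned that the ylide would give up its charge-separated character entirely, and that the step would run strongly downhill.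

I fix my terms before any energy: barriers are counted from the separated molecules; unless something else is named they are given in electronic energy, in the gas phase, at ωB97M-V/def2-TZVP//B3LYP-D3(BJ)/def2-SVP. I begin with the bare electronic energy, where the calculation gives a barrier of 9.7 kcal/mol in electronic energy above the separated molecules at ωB97M-V/def2-TZVP//B3LYP-D3(BJ)/def2-SVP in the gas phase. On that height, the blind forecast of 8.0 kcal/mol for the barrier in electronic energy above the separated molecules at ωB97M-V/def2-TZVP//B3LYP-D3(BJ)/def2-SVP in the gas phase lies 1.7 kcal/mol under the calculated value and counts as a hit.

I move up one kind of energy at a time. Zero-point energy brings me to a barrier of 10.7 kcal/mol in electronic energy with zero-point energy above the separated molecules at ωB97M-V/def2-TZVP//B3LYP-D3(BJ)/def2-SVP in the gas phase. Next I take a barrier of 10.3 kcal/mol in enthalpy above the separated molecules at ωB97M-V/def2-TZVP//B3LYP-D3(BJ)/def2-SVP in the gas phase. Then comes a barrier of 21.9 kcal/mol in free energy (harmonic, 1 atm) above the separated molecules at ωB97M-V/def2-TZVP//B3LYP-D3(BJ)/def2-SVP in the gas phase.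

The low modes need a decision. The treatment after Grimme places each vibration's entropy between that of a harmonic oscillator and that of a free rotor, the softer the vibration the closer to the rotor, while zero-point energy and enthalpy stay harmonic. That treatment brings me to a barrier of 22.5 kcal/mol in free energy (low modes after Grimme, 1 atm) above the separated molecules at ωB97M-V/def2-TZVP//B3LYP-D3(BJ)/def2-SVP in the gas phase.

The standard state is my last choice here. With harmonic modes, the other standard state leaves a barrier of 20.0 kcal/mol in free energy (harmonic, 1 M) above the separated molecules at ωB97M-V/def2-TZVP//B3LYP-D3(BJ)/def2-SVP in the gas phase. With the Grimme treatment, it leaves a barrier of 20.6 kcal/mol in free energy (low modes after Grimme, 1 M) above the separated molecules at ωB97M-V/def2-TZVP//B3LYP-D3(BJ)/def2-SVP in the gas phase.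

Now I keep the geometries and change the level. With the saddle point and the minima on both sides kept as optimised at B3LYP-D3(BJ)/def2-SVP, the barrier in electronic energy above the separated molecules in the gas phase comes to 7.6 kcal/mol at B3LYP-D3(BJ)/def2-SVP, 9.0 kcal/mol at B3LYP-D3(BJ)/def2-TZVP, 9.1 kcal/mol at M06-2X/6-311+G(d,p), 11.3 kcal/mol at ωB97X-D/def2-TZVP and 9.7 kcal/mol at ωB97M-V/def2-TZVP. I take the shifts one at a time. Set against B3LYP-D3(BJ)/def2-SVP, B3LYP-D3(BJ)/def2-TZVP//B3LYP-D3(BJ)/def2-SVP raises the barrier, counted from the separated molecules, by 1.4 kcal/mol, both in electronic energy in the gas phase. Next, set against B3LYP-D3(BJ)/def2-SVP, M06-2X/6-311+G(d,p)//B3LYP-D3(BJ)/def2-SVP raises the barrier, counted from the separated molecules, by 1.5 kcal/mol, both in electronic energy in the gas phase. Then, set against B3LYP-D3(BJ)/def2-SVP, ωB97X-D/def2-TZVP//B3LYP-D3(BJ)/def2-SVP raises the barrier, counted from the separated molecules, by 3.7 kcal/mol, both in electronic energy in the gas phase.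

I turn to the continuum models. Going from the gas phase to a conductor-like polarizable continuum model of acetonitrile at B3LYP-D3(BJ)/def2-SVP, in electronic energy, raises the barrier, counted from the separated molecules, by 2.4 kcal/mol. For the second model of that solvent, going from the gas phase to the SMD (solvation model based on density) continuum model of acetonitrile at B3LYP-D3(BJ)/def2-SVP, in electronic energy, raises the barrier, counted from the separated molecules, by 1.8 kcal/mol. Now the other solvent. Going from the gas phase to a conductor-like polarizable continuum model of toluene at B3LYP-D3(BJ)/def2-SVP, in electronic energy, raises the barrier, counted from the separated molecules, by 1.3 kcal/mol. For its second model, going from the gas phase to the SMD (solvation model based on density) continuum model of toluene at B3LYP-D3(BJ)/def2-SVP, in electronic energy, moves the barrier, counted from the separated molecules, by 0.9 kcal/mol, which counts as about the same.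

Where does the step lead? The path has a reaction energy of -85.4 kcal/mol in electronic energy between the minima at the two ends of the path at B3LYP-D3(BJ)/def2-SVP in the gas phase. It also has a reaction energy of -89.2 kcal/mol in electronic energy between the minima at the two ends of the path at ωB97M-V/def2-TZVP//B3LYP-D3(BJ)/def2-SVP in the gas phase. The step shows a reaction energy of -94.2 kcal/mol in electronic energy between the separate, relaxed molecules of the two sides at ωB97M-V/def2-TZVP//B3LYP-D3(BJ)/def2-SVP in the gas phase. The blind forecast of -66.0 kcal/mol for the reaction energy in electronic energy between the separate, relaxed molecules of the two sides at ωB97M-V/def2-TZVP//B3LYP-D3(BJ)/def2-SVP in the gas phase lies 28.2 kcal/mol over the calculated value.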